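Two alkenes meet the same nitrile oxide, `CCC#[N+][O-]`: the acetyl member runs as `CC[C:2]#[N+:1][O-:7].CC(=O)[C:6](C)=[CH2:9]>>CC[C:2]1=[N:1][O:7][C@@:6](C)(C(C)=O)[CH2:9]1` and the chloro member as `CC[C:2]#[N+:1][O-:7].C[C:6](Cl)=[CH2:9]>>CC[C:2]1=[N:1][O:7][C@@:6](C)(Cl)[CH2:9]1`. In both drawings C2 of the nitrile oxide bonds to the methylene end C9, and O7 bonds to C6. The product of each is a five-membered ring. C6 carries a methyl group in both members, and its second substituent is acetyl in one and chlorine in the other. The varied group stands directly on an atom that gains a bond, and C9 lies next to that atom.

The forecaster reasoned that conjugation with the acetyl group would polarize the double bond and leave C9 open to attack by C2. Charge developing at C6 should be delocalized into the carbonyl. Chlorine was expected to be a weaker activator and to leave the alkene closer to an ordinary disubstituted one. The forecaster thought that the methyl group on C6 would twist the acetyl group somewhat out of conjugation. The forecaster concluded that the acetyl member would have the lower barrier and that this twist would limit the gap between the two members.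

Unless something else is named, barriers are counted from the separated molecules and given in electronic energy, in the gas phase, at ωB97M-V/def2-TZVP//B3LYP-D3(BJ)/def2-SVP. The blind forecast that the acetyl member would have the lower barrier holds: the barrier in electronic energy above the separated molecules at ωB97M-V/def2-TZVP//B3LYP-D3(BJ)/def2-SVP in the gas phase for the acetyl member, 10.3 kcal/mol, is lower than that for the chloro member, 15.0 kcal/mol. On the size of the gap, the blind forecast of 2.0 kcal/mol for the gap by which the acetyl member would lie below the other, both barriers taken in electronic energy above the separated molecules at ωB97M-V/def2-TZVP//B3LYP-D3(BJ)/def2-SVP in the gas phase, came out 2.7 kcal/mol too small. In the direct comparison, the barrier in electronic energy above the separated molecules at ωB97M-V/def2-TZVP//B3LYP-D3(BJ)/def2-SVP in the gas phase of the chloro member lies 4.7 kcal/mol above that of the acetyl member. The barrier in electronic energy above the separated molecules at B3LYP-D3(BJ)/def2-SVP in the gas phase for the acetyl member, 5.1 kcal/mol, is lower than that for the chloro member, 10.3 kcal/mol.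

What do the two saddle points look like? Bond orders are Wiberg bond orders in the IAO basis and charges are IAO charges, at B3LYP-D3(BJ)/def2-SVP. The transition state is early in both members. The varied group stands on C6. The bond to ask about then is O7-C6, the one that closes on that carbon. Here the calculation finds that O7-C6 at the transition state of the chloro member, 2.42 Å, is shorter than that bond at the transition state of the acetyl member, 2.46 Å. Turning to the rest of the reacting atoms, the two members are about the same in the C2-C9 distance, the charge on C2 and the charge on O7, all at the transition state. At the end of the step, the reaction energy in electronic energy between the separate, relaxed molecules of the two sides at ωB97M-V/def2-TZVP//B3LYP-D3(BJ)/def2-SVP in the gas phase for the chloro member, -53.0 kcal/mol, is lower than that for the acetyl member, -50.4 kcal/mol.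

The alkene carbons remain. For the carbon that bears the varied group, the charge on C6 at the transition state of the acetyl member, -0.01 e, is more negative than that at the transition state of the chloro member, 0.05 e. At its methylene partner, the charge on C9 at the transition state of the chloro member, -0.33 e, is more negative than that at the transition state of the acetyl member, -0.28 e. Does the charge on C9 at the transition state go along with the barrier here?

In this pair the lower barrier in electronic energy above the separated molecules at ωB97M-V/def2-TZVP//B3LYP-D3(BJ)/def2-SVP in the gas phase goes with the less negative charge on C9 at the transition state.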